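Trust the drawing, and nothing beyond it, until the calculation has spoken. The reaction as drawn is `CCC(=O)[N:2]1[CH:1]=[CH:8][CH2:5]1>>CCC(=O)/[N:2]=[CH:1]/[CH:8]=[CH2:5]`. The reactant holds a four-membered ring of one nitrogen and three carbons. N2 sits in that ring and bears the acyl group, a carbonyl carbon with an ethyl chain attached. Two ring carbons stand next to N2: C1, which carries one hydrogen and is drawn double to C8, and C5, a methylene carbon drawn single to C8. The right side holds the same atoms, with the ring gone. The acyl group still sits on N2 there. The step drawn here, read from left to right, is a ring opening of N-acyl-2-azetines to N-acyl-1-azadienes.

Read bond by bond, the drawing asks for this: N2-C5 breaks, N2-C1 rises to a double bond, C1-C8 drops to a single bond, and C8-C5 rises to a double bond. So N2 ends up in an open chain, and C5 ends up as a methylene end. All of that is bookkeeping; heights and timing lie outside it.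

Numbers need terms: bond orders are Wiberg bond orders in the IAO basis and charges are IAO charges. One more convention: unless the sentence names something else, read every energy as electronic energy at B3LYP-D3(BJ)/def2-SVP in the gas phase and every barrier as measured from the minimum at the reactant end of the path.

The bond to watch is N2-C5, the one drawn as breaking. How long is it at the midpoint of the stretch, what bond order does it keep there, and how high is the energy? 50% of the way along the stretch of the path in which the bonds change, the electronic energy at B3LYP-D3(BJ)/def2-SVP in the gas phase lies 35.3 kcal/mol above the minimum at the reactant end of the path; N2-C5 measures 2.01 Å (bond order 0.63).

Where does the transition state lie? The transition state comes at 56% of the stretch of the path in which the bonds change. And how high does it stand? The calculation gives a barrier that comes to 35.8 kcal/mol above the minimum at the reactant end of the path, in electronic energy at B3LYP-D3(BJ)/def2-SVP in the gas phase. Beside it stands a barrier that comes to 37.0 kcal/mol above the minimum at the reactant end of the path, in electronic energy at ωB97M-V/def2-TZVP//B3LYP-D3(BJ)/def2-SVP in the gas phase.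

How far has the bond change come at that saddle point? Judged by how far the bond change has come at the transition state, 47% (under 40% early, over 60% late), the transition state is central; the per cent of the stretch says where it lies on the way, which is another measure. At what place on the stretch is N2-C5 half changed? N2-C5 is half changed at 58% of the stretch of the path in which the bonds change. The path has a single stage.

What length and bond order does N2-C5 have further along the stretch? 77% of the way along the stretch of the path in which the bonds change, the electronic energy at B3LYP-D3(BJ)/def2-SVP in the gas phase lies 29.9 kcal/mol above the minimum at the reactant end of the path; N2-C5 measures 2.20 Å (bond order 0.29). At 77% of that stretch the path is not yet at its end: the energy there lies 40.8 kcal/mol above the minimum at the product end of the path. For the step as a whole the calculation finds a reaction energy that comes to -10.9 kcal/mol between the minima at the two ends of the path, in electronic energy at B3LYP-D3(BJ)/def2-SVP in the gas phase.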